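What sits on the reacting atoms? Start with two drawn molecules, `COC(=O)[C:5](C)=[N+:2]=[N-:1]` and `CCC[C:7]#[C:6]C`. C5 of the diazo compound carries a methyl group and a methoxycarbonyl group. It is bonded to N2, and N2 is bonded to the end nitrogen N1. In the alkyne, C6 carries a methyl group and C7 carries a propyl group. The whole change is drawn in `COC(=O)[C:5](C)=[N+:2]=[N-:1].CCC[C:7]#[C:6]C>>CCC[C:7]1=[C:6](C)[N:1]=[N:2][C@:5]1(C)C(=O)OC`.

What has to be read from that drawing? Two bonds form, C5-C7 and N1-C6. C5-N2 drops to a single bond, and the carbon-carbon triple bond of the alkyne becomes a double bond. The drawn product holds a ring of five atoms: C5, N2, N1, C6 and C7. In that product C5 is bonded to N2, C7, its methyl group and its ester carbon. At the transition state the reacting atoms form a ring of five atoms.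

What differs from member to member? The diazo partner stays the same, C6 keeps its methyl group, and the one position that varies is the group on C7. That position sits directly on an atom that takes up a new bond. The other three alkynes are `C[C:6]#[C:7]CC(=O)OC`, `C[C:6]#[C:7]c1ccccn1` and `C[C:6]#[C:7]c1ccoc1`. The members fall into two pairs as drawn. In the propyl and (methoxycarbonyl)methyl members, C7 is bonded to a methylene carbon, and in the second of these that methylene carries an ester group. In the 2-pyridyl and 3-furyl members, C7 is bonded to a ring carbon. The pyridyl ring has six atoms, and its nitrogen stands next to the carbon bonded to C7. The furyl ring has five atoms, and one ring carbon stands between its oxygen and the carbon bonded to C7.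

What should the group on C7 do to the barrier? The forecaster reasoned that a group able to lower the empty orbital of the alkyne and spread the developing charge would lower the barrier. The forecaster expected that the 2-pyridyl member would have the lowest barrier because its ring nitrogen would pull density out of the alkyne. The forecaster expected that the 3-furyl member would come next because its ring would conjugate but donate. The forecaster reasoned that the methylene of the (methoxycarbonyl)methyl member would stop conjugation and would place that member third. The forecaster thought that the propyl member would have the highest barrier because its alkyne would be the least activated.

What has to be known now is the height of each barrier, and on stated terms. The setting, unless another is named: electronic energy, ωB97M-V/def2-TZVP//B3LYP-D3(BJ)/def2-SVP, the gas phase, with a barrier measured from the separated molecules.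

How high are the four barriers? The blind forecast that the barriers would rise in the order the 2-pyridyl member, the 3-furyl member, the (methoxycarbonyl)methyl member and the propyl member does not hold: in rising order of the barrier in electronic energy above the separated molecules at ωB97M-V/def2-TZVP//B3LYP-D3(BJ)/def2-SVP in the gas phase: the (methoxycarbonyl)methyl member, 16.2 kcal/mol, and the 2-pyridyl member, 16.9 kcal/mol, about the same; the propyl member, 19.0 kcal/mol, and the 3-furyl member, 19.6 kcal/mol, about the same. The spread across the members comes to a range of 3.4 kcal/mol between the lowest and the highest value of the barrier in electronic energy above the separated molecules at ωB97M-V/def2-TZVP//B3LYP-D3(BJ)/def2-SVP in the gas phase in the series.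

Which other quantity can be set beside these heights? A sceptic asks about one at a time, and the energy of the whole reaction comes up for inspection here. In rising order of the reaction energy in electronic energy between the separate, relaxed molecules of the two sides at ωB97M-V/def2-TZVP//B3LYP-D3(BJ)/def2-SVP in the gas phase: the 2-pyridyl member, -53.0 kcal/mol, and the (methoxycarbonyl)methyl member, -52.4 kcal/mol, about the same; the 3-furyl member, -50.9 kcal/mol, and the propyl member, -50.6 kcal/mol, about the same.

Does the reaction energy go along with the barrier here?

Among the four members, in every pair that differs in both, the lower barrier in electronic energy above the separated molecules at ωB97M-V/def2-TZVP//B3LYP-D3(BJ)/def2-SVP in the gas phase goes with the lower reaction energy between the separate, relaxed molecules of the two sides.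

Next come the two forming bonds at the transition state. How long is each of them in each member? In rising order of the length of C5-C7 at the transition state: the propyl member, 2.29 Å, and the (methoxycarbonyl)methyl member, 2.30 Å, and the 2-pyridyl member, 2.30 Å, about the same; the 3-furyl member, 2.34 Å. In rising order of the length of N1-C6 at the transition state: the 3-furyl member, 2.13 Å, and the 2-pyridyl member, 2.14 Å, about the same; the (methoxycarbonyl)methyl member, 2.19 Å, and the propyl member, 2.20 Å, about the same.

Lengths need a companion measure. Bond orders are Wiberg bond orders in the IAO basis, at B3LYP-D3(BJ)/def2-SVP.

How far have the two forming bonds come in each member? On average the two forming bonds stand at 28% of their change in bond order at the transition state of the propyl member, and on average the two forming bonds stand at 28% of their change in bond order at the transition state of the (methoxycarbonyl)methyl member. On average the two forming bonds stand at 28% of their change in bond order at the transition state of the 2-pyridyl member, and on average the two forming bonds stand at 28% of their change in bond order at the transition state of the 3-furyl member.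

Where does the transition state stand on the path? The transition state is early in all four members.

How evenly do the two bonds change? The members with a methylene on C7 show a synchronicity of 0.98 at the transition state of the propyl member and a synchronicity of 0.98 at the transition state of the (methoxycarbonyl)methyl member. The members with a ring on C7 show a synchronicity of 0.95 at the transition state of the 2-pyridyl member and a synchronicity of 0.93 at the transition state of the 3-furyl member.

What can be said of the two bonds in the 3-furyl member? N1-C6 and C5-C7 are about equally far along at the transition state of the 3-furyl member.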